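`C1CC1[N+:2](=[CH2:5])[O-:6].FC(F)[C:1]#[CH:7]`

The reacting atoms form a ring of five atoms: walk from C5 to N2, on to O6, across to C7, then to C1 and back to C5. The reaction as drawn is `C1CC1[N+:2](=[CH2:5])[O-:6].FC(F)[C:1]#[CH:7]>>FC(F)[C:1]1=[CH:7][O:6][N:2](C2CC2)[CH2:5]1`. The step drawn here, read from left to right, is a 1,3-dipolar cycloaddition of a nitrone to an alkyne.

Start with the left side of the drawing. In the nitrone `[CH2:5]=[N+:2]([O-:6])C1CC1`, C5 is a methylene carbon with a double bond to N2. N2 carries the formal positive charge, the cyclopropyl group and O6, and O6 carries the formal negative charge. In the alkyne `[CH:7]#[C:1]C(F)F`, C1 and C7 share the triple bond. C1 bears the difluoromethyl group, and C7 is the end of the chain, with its one hydrogen.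

The drawing joins the two molecules in one particular way: the methylene carbon goes to the alkyne carbon with the substituent, and the oxygen goes to the alkyne carbon with the hydrogen. Two bonds form, C5-C1 and O6-C7. C5-N2 drops to a single bond. C1-C7 is drawn triple on the left and double on the right, inside the new ring of `FC(F)[C:1]1=[CH:7][O:6][N:2](C2CC2)[CH2:5]1`. There N2 and O6 stand neutral and joined to each other, with the cyclopropyl group still on N2 and the difluoromethyl group still on C1.

Anyone weighing this step wants to know how high the pass is and where it sits on the way. The path runs in one stage. The setting, unless another is named: electronic energy, B3LYP-D3(BJ)/def2-SVP, the gas phase; a barrier is measured from the complex of the two partners. By bond order is meant the Wiberg bond order in the IAO basis.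

Now look at the atoms that end up bonded, C5 to C1 and O6 to C7: once 24% of the stretch of the path in which the bonds change lies behind, the electronic energy at B3LYP-D3(BJ)/def2-SVP in the gas phase has come to 9.6 kcal/mol above the complex of the two partners; C5-C1 measures 2.47 Å (bond order 0.13), O6-C7 measures 2.27 Å (0.16).

Where does the transition state lie? 43% of the stretch of the path in which the bonds change lies before the transition state.

How high is it? The calculation gives a barrier of 12.6 kcal/mol above the complex of the two partners, in electronic energy at B3LYP-D3(BJ)/def2-SVP in the gas phase. Beside it stands a barrier of 15.3 kcal/mol above the complex of the two partners, in electronic energy at ωB97M-V/def2-TZVP//B3LYP-D3(BJ)/def2-SVP in the gas phase.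

How far have the two new bonds got at that point, early or late? At the transition state the two forming bonds stand, on average, at 31% of their change in bond order; under 40% counts as early and over 60% as late, so it is early; the per cent of the stretch measures something else, the place on the way.

Back to C5-C1 and O6-C7 on the other side of the pass: once 50% of the stretch of the path in which the bonds change lies behind, the electronic energy at B3LYP-D3(BJ)/def2-SVP in the gas phase has come to 11.9 kcal/mol above the complex of the two partners; C5-C1 measures 2.11 Å (bond order 0.43), O6-C7 measures 2.00 Å (0.43).

At 50% of that stretch the path is not yet at its end: the energy there lies 56.8 kcal/mol above the minimum at the product end of the path. The step has a reaction energy between the minima at the two ends of the path, in electronic energy at B3LYP-D3(BJ)/def2-SVP in the gas phase that comes to -44.9 kcal/mol.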